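What could a forecaster see before any calculation, and what could it not see? It saw the two sides of one step, `C([C@@H]1[C@H]([C@@H](O)[C@H](n2c3c(c(ncn3)N)nc2)O1)O)[N:9](CCC[CH2:7][Br:1])[C@@H]1C[C@@H](C(=O)O)NC1>>C1[C@H]([N+:9]2(CCC[CH2:7]2)C[C@H]2O[C@H]([C@@H]([C@@H]2O)O)n2c3ncnc(c3nc2)N)C[C@@H](C(=O)O)N1.[Br-:1]`, with the changing bonds marked, and it saw no number. The drawing shows a displacement of bromide by an amine of the same chain, which closes a ring. In the reactant N9 carries three carbon groups: a methylene on the sugar ring, a carbon of the pyrrolidine ring and a four-carbon chain with Br1 on C7. The bonds that change are N9-C7, which forms, and C7-Br1, which breaks. The product holds a new five-membered ring with a positively charged nitrogen, and a bromide ion stands beside it.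

What can be argued from that alone? The forecaster reasoned that charge separation in the gas phase would carry a heavy electrostatic cost. The forecaster thought the four-carbon tether would make ring closure cheap. The forecaster reasoned that the ribose hydroxyl groups and the carboxylic acid could stabilise the departing bromide. The forecaster concluded that these aids would bring the barrier below that of an intermolecular analogue. For the geometry, the forecaster pictured a late and strongly polarised transition state. The forecaster reasoned that such a transition state would need substantial bonding to nitrogen before bromide could leave. It expected C7-Br1 to be strongly stretched and N9-C7 to be fairly advanced.

Each of those claims needs a number, and each number needs a stated origin. The energies and structures are those of a neural network potential, OrbMol v2. Barriers start from the minimum at the start of the path, in gas-phase free energy (low modes after Grimme, at 298 K and 1 atm).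

How high is the step, then? The calculation gives a barrier of 29.7 kcal/mol. The blind forecast of 23.0 kcal/mol for the barrier came out 6.7 kcal/mol too low. The path began from one initial conformer.

And what separates the two sides of the step? Computed for it is a reaction energy of 13.8 kcal/mol, from the first minimum to the last, the products lying together as an ion pair.

The bonds come next, and their measure needs stating first: GFN2-xTB yielded the bond orders, of Wiberg's kind. How strong are the two changing bonds at the saddle point? The calculation shows a bond order of 0.35 for N9-C7 at the saddle point and a bond order of 0.52 for C7-Br1.

Bond orders alone leave the distances open, so what do the lengths say? For the breaking bond, the optimised structures have a C7-Br1 length of 1.95 Å at the path's reactant end and C7-Br1 measuring 2.55 Å at the saddle. The forecast of 2.60 Å for C7-Br1 was 0.05 Å too long.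

One distance remains to be checked. For the new bond, the computed geometries give N9-C7 measuring 1.54 Å in the path's last minimum and N9-C7 measuring 2.01 Å at the saddle. The guess of 2.05 Å for N9-C7 came out 0.04 Å too long. The potential aims to copy ωB97M-V with def2-TZVPD. The uphill reaction energy belongs to the gas phase. A polar solvent stabilises the ammonium and bromide ions, and there such a ring closure runs downhill.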